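`N#CC[C@H:2]1[CH2:9][CH2:7][C:1]1=O`

C2-C9 breaks and C7-C1 breaks, while C2-C1 rises to a double bond and C9-C7 rises to a double bond; no bond forms between atoms that stand apart in the reactant. With labels on the reacting atoms, the whole change is written `N#CC[C@H:2]1[CH2:9][CH2:7][C:1]1=O>>N#CC[CH:2]=[C:1]=O.[CH2:9]=[CH2:7]`. One molecule goes in and two come out. The reactant, `N#CC[C@H]1CCC1=O`, is a ketone with a four-membered carbocyclic ring. Its labelled form is `N#CC[C@H:2]1[CH2:9][CH2:7][C:1]1=O`. Going round the ring, the atoms are C1, C2, C9 and C7, and C7 closes the circuit back to C1. C1 is the carbonyl carbon, and its oxygen is the one atom it bears outside the ring. C2 is the ring neighbour of C1 on one side and carries one hydrogen and a cyanomethyl group; it is the one stereocentre of the drawn molecule. C9 and C7 are plain methylene carbons, each with two hydrogens and no other group. The cyano group is not attached to a ring atom: a methylene carbon stands between it and C2.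

The first product, `N#CCC=C=O`, labelled `N#CC[CH:2]=[C:1]=O`, contains C1 and C2. In it, C1 bears double bonds on both sides, one to C2 and one to the oxygen, which remains on the same carbon as in the reactant. C2 keeps its hydrogen and its cyanomethyl group, and the cyano group appears unchanged at the end of that chain. As drawn, C2 is no longer a stereocentre. The second product, `C=C`, labelled `[CH2:9]=[CH2:7]`, is ethene, built from C9 and C7 with their four hydrogens and no substituent. The ring is gone from both products, and every group of the reactant ends up in the first of them.

As drawn, this reaction is a [2+2] cycloreversion of a cyclobutanone to a ketene and an alkene; a card of that class is counted over 32 such reactions that we have computed ourselves, each with a path that joins its two ends; all of them start from a 2-substituted cyclobutanone or a 3-substituted cyclobutanone. Energies are electronic energies at ωB97M-V/def2-TZVP//B3LYP-D3(BJ)/def2-SVP in the gas phase; a barrier counts from the minimum at the reactant end of the path. The card's barriers have a median of 55.2 kcal/mol; eight of ten lie between 49.3 kcal/mol and 58.6 kcal/mol. How far such an estimate carries, the members show: left out in turn and given the median of the others, they are missed by 3.6 kcal/mol on the mean; for 41% of them the estimate lies within two kcal/mol. Made without this reaction, the estimate is 55.3 kcal/mol. The calculation gives a barrier of 54.6 kcal/mol. Among the card's barriers this one lies inside the span that holds eight of ten. The estimate came out 0.7 kcal/mol too high, a miss smaller than the card's mean error of 3.6 kcal/mol. At the saddle point, for C2-C9 the card's middle eight tenths run from 2.46 Å to 2.65 Å, the card's estimate is 2.58 Å, the calculated length 2.56 Å; for C7-C1 the card's middle eight tenths run from 1.68 Å to 1.81 Å, the card's estimate is 1.73 Å, the calculated length 1.76 Å. The saddle point is central, judged by how far the bond changes have come.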